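Student: In `C=C(N)[C:1](N)([C-:8]=[NH2+:7])[CH3:2]>>C=C(N)/[C:1](N)=[C:8](\[NH2:7])[CH3:2]`, how does the methyl group get from one carbon to its neighbour, and what does the trip cost?

Tutor: Let us begin at the reactant end of the path, with every bond still as drawn. The reactant is `C=C(N)[C:1](N)([C-:8]=[NH2+:7])[CH3:2]`. C1 is a carbon with four single bonds: one to the methyl carbon C2, one to an amino group, one to the carbon of the aminovinyl group, and one to C8. C8 carries a formal negative charge and is drawn with a double bond to N7, which carries the formal positive charge. Besides C1 and N7, C8 has nothing else attached.

Now look at the product, `C=C(N)/[C:1](N)=[C:8](\[NH2:7])[CH3:2]`. The methyl carbon C2 sits on C8, and the formal charges are gone. That tells us what must happen. C2-C8 forms. C2-C1 breaks. C8-N7 drops to a single bond, and C8-C1 rises to a double bond. The methyl group moves across one bond only, so C1, C2 and C8 make up a ring of three atoms at the transition state.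

Three questions are open. Is there a resting place on the way? Where along the path does the transition state lie? How high is the barrier?

On the resting place, the path runs in one stage.

Two conventions are needed for what comes next. For the bonds, by bond order is meant the Wiberg bond order in the IAO basis, by charge the IAO charge. For the energies, barriers are counted from the minimum at the reactant end of the path; unless something else is named they are given in electronic energy, in the gas phase, at B3LYP-D3(BJ)/def2-SVP.

We walk along the path and keep our eyes on the methyl carbon, which has two partners to watch, C1 and C8. The place to stop is where C2 stands between them: at 50% of the stretch of the path in which the bonds change the electronic energy at B3LYP-D3(BJ)/def2-SVP in the gas phase is 38.3 kcal/mol above the minimum at the reactant end of the path, with C2-C8 at 1.90 Å (bond order 0.47), C2-C1 at 1.98 Å (0.45).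

Where is the top? The calculation says that the transition state comes at 52% of the stretch of the path in which the bonds change, and judged by how far the bond changes have come, the transition state is central.

You may also ask where each of the two bonds to the methyl carbon passes its own midpoint. For the new bond, C2-C8 is half changed at 54% of the stretch of the path in which the bonds change. For the old bond, C2-C1 is half changed at 47% of that stretch.

Beyond the top, look at the same two distances again, now on the product side, and at the energy there: at 73% of the stretch of the path in which the bonds change the electronic energy at B3LYP-D3(BJ)/def2-SVP in the gas phase is 30.4 kcal/mol above the minimum at the reactant end of the path, with C2-C8 at 1.73 Å (bond order 0.79), C2-C1 at 2.12 Å (0.18).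

That leaves the cost of the trip. For the methyl shift the calculation gives a 38.3 kcal/mol barrier in electronic energy above the minimum at the reactant end of the path at B3LYP-D3(BJ)/def2-SVP in the gas phase. A single-point energy on the same geometries gives a 39.9 kcal/mol barrier in electronic energy above the minimum at the reactant end of the path at ωB97M-V/def2-TZVP//B3LYP-D3(BJ)/def2-SVP in the gas phase.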